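Let us take this slowly and start with what stands on the board. The reaction as drawn is `C/[N+:8]([CH2-:3])=[CH:7]/[C:6](C)=[O:9].C/[CH:2]=[CH:10]\[N+](=O)[O-]>>C[N:8]1[CH2:3][C@@H:2](C)[C@@H:10]([N+](=O)[O-])[C@H:7]1[C:6](C)=[O:9]`. On the left, N8 carries a formal positive charge and a methyl group. It is bonded to C3, a methylene end with a formal negative charge, and it is drawn with a double bond to C7. C7 holds one hydrogen and an acetyl group, whose carbonyl carbon is C6 and whose oxygen is O9. On the right stands an alkene: C2 carries a methyl group, and C10 carries the nitro group.

As drawn, from left to right, this step is a 1,3-dipolar cycloaddition of an azomethine ylide to an alkene.

Reading across the arrow, two bonds form, C7-C10 and C3-C2, and C10-C2 and N8-C7 each drop to a single bond. The drawn product holds a five-membered ring with one nitrogen atom in it. In that product, the acetyl group on C7 and the nitro group on C10 stand on neighbouring ring atoms, and the methyl group on C2 stands next to C3, the ring's methylene carbon. N8 is bonded to both C3 and C7 in the ring. The transition state in this calculation is exo, with the nitro group on C10 as the reference group, and s-cis at the carbonyl group on C7.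

Now for the calculation. Energies are given in electronic energy at B3LYP-D3(BJ)/def2-SVP in the gas phase and a barrier is counted from the complex of the two partners, unless something else is named. Charges are IAO charges and bond orders are Wiberg bond orders in the IAO basis.

We watch two pairs of atoms on the calculated path, C7 with C10 and C3 with C2. The point at 25% of the stretch of the path in which the bonds change has an electronic energy at B3LYP-D3(BJ)/def2-SVP in the gas phase of 6.7 kcal/mol above the complex of the two partners, with 2.76 Å for C7-C10 (bond order 0.09), 2.43 Å for C3-C2 (0.20).

Where on the way to C7-C10 and C3-C2 does the transition state lie? The transition state is reached at 36% of the stretch of the path in which the bonds change. Judged by how far the bond changes have come at the transition state, 27% on average (under 40% early, over 60% late), the transition state is early; the per cent of the stretch says where it lies on the way, which is another measure.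

How high does that geometry stand, for the atoms C7, C10, C3 and C2 that we are watching? The calculation gives a 7.8 kcal/mol barrier in electronic energy above the complex of the two partners at B3LYP-D3(BJ)/def2-SVP in the gas phase, beside a 10.5 kcal/mol barrier in electronic energy above the complex of the two partners at ωB97M-V/def2-TZVP//B3LYP-D3(BJ)/def2-SVP in the gas phase.

Back on the calculated path, we read the distances from C7 to C10 and from C3 to C2: the point at 50% of the stretch of the path in which the bonds change has an electronic energy at B3LYP-D3(BJ)/def2-SVP in the gas phase of 5.0 kcal/mol above the complex of the two partners, with 2.52 Å for C7-C10 (bond order 0.27), 1.94 Å for C3-C2 (0.64).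

The point at 50% of that stretch is not the path's end: its energy stands 40.5 kcal/mol above the minimum at the product end of the path. The step carries a reaction energy that comes to -35.5 kcal/mol in electronic energy between the minima at the two ends of the path at B3LYP-D3(BJ)/def2-SVP in the gas phase.

Do C7-C10 and C3-C2 change together, or one after the other? Along the path C7-C10 lags behind C3-C2. C3-C2 is half changed at 43% of the stretch of the path in which the bonds change, and C7-C10 is half changed at 70% of that stretch. The path runs in one stage. With the geometries unchanged, a better level, ωB97M-V/def2-TZVP, gives this step a reaction energy of -44.5 kcal/mol.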